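`[H]/N=C(/C)[N@@+:6](N)([CH:7]=C)[CH2-:2]>>[H]/N=C(/C)[N:6](N)[CH2:2][CH:7]=C`

The reactant is an ylide: an ammonium nitrogen bonded to an anionic methylene, an amino group, a vinyl group and the carbon of an acetamidine unit. In the product the nitrogen is neutral and the methylene sits between it and the vinyl group, as the saturated carbon of an allyl chain. C2-C7 forms and N6-C7 breaks. Which has come furthest at the transition state, the new bond from the methylene carbon to the inner vinyl carbon, or the old bond from that vinyl carbon to the ammonium nitrogen?

Bond by bond, the Wiberg order (IAO basis, at B3LYP-D3(BJ)/def2-SVP) at the reactant end of the path, then at the transition state, then at the product end: C2-C7 0.08, 0.53, 1.01; N6-C7 0.94, 0.84, 0.02.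

C7 is the vinyl carbon attached to the ammonium nitrogen N6, and C2 is the methylene carbon next to that same nitrogen. In the calculation, of the bonds that form or break, C2-C7, which forms, has come furthest at the transition state, 48% of its change in bond order, and N6-C7, which breaks, least, 11%.

Over the bonds that form or break (C2-C7 and N6-C7) the synchronicity at the transition state comes to 0.37; at 1 all of them would have gone through the same share of their change in bond order.

In e, and once more in the order reactant end of the path, transition state, product end, the labelled atoms bear these IAO charges, at B3LYP-D3(BJ)/def2-SVP: C2 -0.63, -0.42, -0.15; C7 -0.02, 0.01, -0.14; N6 0.13, 0.10, -0.13.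

C2 is drawn with the formal negative charge of the ylide, directly beside the formally positive N6. The computed charges show that on the way to the transition state C2 has become more positive by 0.21 e: the largest such shift among the labelled atoms.

The larger part of the shift in charge on the labelled atoms takes place after the transition state.

For the migration of the vinyl group from N6 to C2 the calculation gives a barrier of 13.1 kcal/mol in electronic energy above the minimum at the reactant end of the path at ωB97M-V/def2-TZVP//B3LYP-D3(BJ)/def2-SVP in the gas phase.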